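Notes to self, groups first. The diene `C/[CH:4]=[CH:7]\[CH:5]=[CH2:9]` is cis-penta-1,3-diene: its four-carbon chain runs C4, C7, C5, C9, with a methyl group on the end carbon C4 and the double bond C7-C4 drawn cis. C9 at the other end is a bare methylene, and the inner carbons C5 and C7 each carry one hydrogen. The dienophile `CN(C)C(=O)[CH:2]=[CH2:8]` is the dimethylamide of acrylic acid: C2 carries the dimethylamide group through its carbonyl carbon, and C8 is a bare methylene end. The two molecules join end to end in one step: C9-C2 forms and C4-C8 forms. C2-C8 drops to a single bond, as do C9-C5 and C7-C4, and C5-C7 rises to a double bond. The product `CN(C)C(=O)[C@@H:2]1[CH2:9][CH:5]=[CH:7][C@H:4](C)[CH2:8]1` is a cyclohexene with a new ring of six atoms, bearing the dimethylamide group on C2 and the methyl group on C4, with C8 between those two carbons. The transition state taken here is exo, with the carbonyl group on C2 s-cis.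

We have computed 50 reactions of this reaction's class ourselves and counted them into a card (the numbers of one class's reactions, counted together); as drawn, each of them is a Diels-Alder reaction; all of them pair itaconic anhydride or a monosubstituted alkene with a 1-substituted or 2-substituted open-chain diene, or a 1,1-disubstituted alkene with a 2-substituted one; of each the card counts the path that puts the dienophile's carbonyl group on its double bond exo (away from the diene's inner carbons) and places the carbon that bears it 1,3 to the diene's substituted carbon on the new ring. Electronic energies throughout, at ωB97M-V/def2-TZVP//B3LYP-D3(BJ)/def2-SVP in the gas phase; barriers are measured from the separated molecules. From 15.3 kcal/mol to 22.0 kcal/mol run the middle eight tenths of the card's barriers; the median of all is 16.7 kcal/mol. On its own members, one left out at a time, the card's estimate errs by 2.0 kcal/mol on the mean and stays within two kcal/mol for 72% of them. The card's estimate for this reaction, made without it, comes to 16.7 kcal/mol. This reaction's own calculation finds a barrier of 21.1 kcal/mol. This reaction's barrier falls inside the span of eight of ten of the card's barriers. By 4.4 kcal/mol the estimate is too low: a miss larger than the card's mean error, 2.0 kcal/mol. The card tells the two forming bonds by their length: in each of its reactions the shorter one and the longer one; at the saddle point, for the shorter forming bond (C4-C8 here) the card's middle eight tenths run from 2.05 Å to 2.13 Å, the card's estimate is 2.10 Å, the calculated length 2.14 Å; for the longer forming bond (C9-C2 here) the card's middle eight tenths run from 2.39 Å to 2.50 Å, the card's estimate is 2.46 Å, the calculated length 2.39 Å.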